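`CC(=O)/[CH:8]=[N+:10](/C)[CH2-:6].FC(F)(F)[CH:2]=[CH2:9]`

One group differs between the two reactions, and it sits on C2. Both use the same partner, `[CH2-:6]/[N+:10](C)=[CH:8]\[C:3](C)=[O:1]`, with an acetyl group on C8 and a methyl group on N10. One alkene is `[CH2:9]=[CH:2]C(F)(F)F`, carrying the trifluoromethyl group on C2; the other is `[CH2:9]=[CH:2][Se]C`, carrying the methylseleno group on that same carbon. In each reaction the end carbon C9 of the alkene bonds to C8, and C2 bonds to C6. Two bonds form, C8-C9 and C6-C2, and C9-C2 and C8-N10 each drop to a single bond. Each product is a five-membered ring holding one nitrogen. The changed group stands directly on an atom that gains a bond; its neighbour C9 gains the other one.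

How high is the barrier with each group? How long is C6-C2 at the transition state in each case, and what happens at C8-C9, one carbon further from the group? What charge ends up on C2?

Barriers come next, and barriers are counted from the separated molecules; unless something else is named they are given in electronic energy, in the gas phase, at ωB97M-V/def2-TZVP//B3LYP-D3(BJ)/def2-SVP. Set the two alkenes side by side. From the trifluoromethyl member to the methylseleno member the barrier in electronic energy above the separated molecules at ωB97M-V/def2-TZVP//B3LYP-D3(BJ)/def2-SVP in the gas phase goes up by 3.7 kcal/mol, from 1.9 kcal/mol to 5.6 kcal/mol.

Both transition states have the exo shape, with the acetyl carbonyl group s-cis to the reacting C8-N10 double bond. For the reading of these structures, the bond orders are of Wiberg's kind, in the IAO basis and the charges are IAO charges, at B3LYP-D3(BJ)/def2-SVP. The transition state is early in both members.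

Take the changed carbon to begin with, where the group sits directly on a forming bond. C6-C2 at the transition state of the trifluoromethyl member, 2.35 Å, is longer than that bond at the transition state of the methylseleno member, 2.19 Å. The second new bond now comes in, one member at a time. C8-C9 at the transition state of the trifluoromethyl member, 2.45 Å, is longer than C6-C2, 2.35 Å. As for how far each has come there, at the transition state of the trifluoromethyl member, C6-C2 and C8-C9 are about equally far along. C8-C9 at the transition state of the methylseleno member, 2.48 Å, is longer than C6-C2, 2.19 Å.

Back on C2, the carbon that carries the change, the charge on C2 at the transition state of the trifluoromethyl member, -0.23 e, is more positive than that at the transition state of the methylseleno member, -0.29 e. On the shared partner, the two members are about the same in the charge on C8 and the charge on C6, all at the transition state. The step ends in the ring, and the reaction energy in electronic energy between the separate, relaxed molecules of the two sides at ωB97M-V/def2-TZVP//B3LYP-D3(BJ)/def2-SVP in the gas phase for the methylseleno member, -55.1 kcal/mol, is higher than that for the trifluoromethyl member, -58.4 kcal/mol.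

How does the barrier sit beside the C6-C2 distance at the transition state?

In this pair the lower barrier in electronic energy above the separated molecules at ωB97M-V/def2-TZVP//B3LYP-D3(BJ)/def2-SVP in the gas phase goes with the longer C6-C2 distance at the transition state.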